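`Fc1ccc([N:3]=[N+:6]=[N-:8])cc1.C=CC(=O)[CH:7]=[CH2:2]`

Begin with the ring of five atoms in which the bonds change: N3, N6 and N8 of the azide chain, then C2 and C7 of one carbon-carbon double bond of the ketone. Two sides of that ring are missing in the starting molecules, and you can see which ones from the drawing. Here is the step: `Fc1ccc([N:3]=[N+:6]=[N-:8])cc1.C=CC(=O)[CH:7]=[CH2:2]>>C=CC(=O)[C@H:7]1[N:3](c2ccc(F)cc2)[N:6]=[N:8][CH2:2]1`. The step drawn here, read from left to right, is a 1,3-dipolar cycloaddition of an azide to an alkene.

Let us read the drawing together. On the left you have `[N-:8]=[N+:6]=[N:3]c1ccc(F)cc1`. N3 carries a benzene ring with fluorine at the opposite corner, N6 stands between N3 and N8 with the formal positive charge, and N8 carries the formal negative charge. The partner is `C=CC(=O)[CH:7]=[CH2:2]`, a ketone with a carbon-carbon double bond on each side of the carbonyl group. C7 is attached to the carbonyl carbon, and C2 is the methylene end of the same double bond. You can now name the changes. N3-C7 forms, and N8-C2 forms. In the drawn structures, N3-N6 drops to a single bond, and C7-C2 drops to a single bond. The carbonyl group and the other carbon-carbon double bond are drawn alike on both sides.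

Here are the conventions for the walk along the path: the level is B3LYP-D3(BJ)/def2-SVP in the gas phase, the energies are given in electronic energy and a barrier is counted from the complex of the two partners, unless something else is named, and bond orders are Wiberg bond orders in the IAO basis.

Now take the atoms that have to meet, N3 with C7 and N8 with C2. At 24% of the stretch of the path in which the bonds change, the electronic energy at B3LYP-D3(BJ)/def2-SVP in the gas phase is 13.4 kcal/mol above the complex of the two partners, with N3-C7 at 2.39 Å (bond order 0.12), N8-C2 at 2.30 Å (0.18).

Where does the transition state lie? 45% of the stretch of the path in which the bonds change lies before the transition state.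

How high does it stand? The calculation gives a barrier of 17.3 kcal/mol in electronic energy above the complex of the two partners at B3LYP-D3(BJ)/def2-SVP in the gas phase. Beside it stands a barrier of 21.8 kcal/mol in electronic energy above the complex of the two partners at ωB97M-V/def2-TZVP//B3LYP-D3(BJ)/def2-SVP in the gas phase.

What do the pairs N3 and C7, N8 and C2 look like at that saddle point? At 45% of the stretch of the path in which the bonds change, the electronic energy at B3LYP-D3(BJ)/def2-SVP in the gas phase is 17.3 kcal/mol above the complex of the two partners, with N3-C7 at 2.19 Å (bond order 0.29), N8-C2 at 2.01 Å (0.45).

How far have the bond changes come there? Judged by how far the bond changes have come at the transition state, 37% on average (under 40% early, over 60% late), the transition state is early; the per cent of the stretch says where it lies on the way, which is another measure. The path runs in one stage.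

The transition state is s-trans: the carbonyl group on C7 has its oxygen on the side of its bond to C7 away from the double bond C7-C2.

Keep your eye on N3-C7 and N8-C2 for our next stop, where at 97% of the stretch of the path in which the bonds change, the electronic energy at B3LYP-D3(BJ)/def2-SVP in the gas phase is 8.9 kcal/mol below the complex of the two partners, with N3-C7 at 1.61 Å (bond order 0.86), N8-C2 at 1.50 Å (0.97). At 97% of that stretch the path is not yet at its end: the energy there lies 11.0 kcal/mol above the minimum at the product end of the path. For the whole step you have a reaction energy of -19.9 kcal/mol in electronic energy between the minima at the two ends of the path at B3LYP-D3(BJ)/def2-SVP in the gas phase.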